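`C[C:3]([O:5][CH2:6][C:8](C1OCCO1)=[CH2:7])=[S:2]`

The ring to watch has six atoms, S2, C3, O5, C6, C8 and C7, and the step as drawn is `C[C:3]([O:5][CH2:6][C:8](C1OCCO1)=[CH2:7])=[S:2]>>C[C:3](=[O:5])[S:2][CH2:7][C:8](C1OCCO1)=[CH2:6]`. C3 carries a methyl group. C8 carries a five-membered ring with two oxygen atoms. Going round the six atoms: S2-C7 forms and O5-C6 breaks. C3-O5 rises to a double bond, and S2-C3 drops to a single bond. C6-C8 rises to a double bond, and C8-C7 drops to a single bond. As drawn, from left to right, this step is a concerted [3,3] rearrangement of an O-allylic thiono compound to the S-allylic thiolo compound. The shape at the saddle point is a chair.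

Open points for later me: how high does this one saddle point stand above the reactant? How does that number move from one kind of energy to the next? And where does the path end?

Convention for these notes: read every energy as electronic energy at ωB97M-V/def2-TZVP on geometries from B3LYP-D3(BJ)/def2-SVP in the gas phase unless the sentence names something else, and every barrier as measured from the reactant at its lowest located minimum. Starting rung of the ladder: the calculation gives a barrier of 33.5 kcal/mol above the reactant at its lowest located minimum, in electronic energy at ωB97M-V/def2-TZVP//B3LYP-D3(BJ)/def2-SVP in the gas phase.

Zero-point energy is the vibrational energy a molecule keeps even in its lowest vibrational state. Next on the ladder comes a barrier of 31.9 kcal/mol above the reactant at its lowest located minimum, in electronic energy with zero-point energy at ωB97M-V/def2-TZVP//B3LYP-D3(BJ)/def2-SVP in the gas phase. The enthalpy rung has a barrier of 31.7 kcal/mol above the reactant at its lowest located minimum, in enthalpy at ωB97M-V/def2-TZVP//B3LYP-D3(BJ)/def2-SVP in the gas phase. Free energy comes after that, and this saddle point stands at a barrier of 32.3 kcal/mol above the reactant at its lowest located minimum, in free energy (harmonic, 1 atm) at ωB97M-V/def2-TZVP//B3LYP-D3(BJ)/def2-SVP in the gas phase. Low modes are the next switch, and the Grimme treatment gives a barrier of 32.1 kcal/mol above the reactant at its lowest located minimum, in free energy (low modes after Grimme, 1 atm) at ωB97M-V/def2-TZVP//B3LYP-D3(BJ)/def2-SVP in the gas phase.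

The standard state is the remaining switch. The harmonic treatment there comes to a barrier of 32.3 kcal/mol above the reactant at its lowest located minimum, in free energy (harmonic, 1 M) at ωB97M-V/def2-TZVP//B3LYP-D3(BJ)/def2-SVP in the gas phase. The Grimme treatment there comes to a barrier of 32.1 kcal/mol above the reactant at its lowest located minimum, in free energy (low modes after Grimme, 1 M) at ωB97M-V/def2-TZVP//B3LYP-D3(BJ)/def2-SVP in the gas phase.

Now the end of the path. The step ends with a reaction energy between the minima at the two ends of the path, in electronic energy at ωB97M-V/def2-TZVP//B3LYP-D3(BJ)/def2-SVP in the gas phase that comes to -20.7 kcal/mol. The path also has a reaction energy between the minima at the two ends of the path, in electronic energy at B3LYP-D3(BJ)/def2-SVP in the gas phase that comes to -19.3 kcal/mol.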